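Which of the four ways this ylide can add to this alkene has the smallest barrier, and what do their transition states look like?

Start with the two molecules as drawn. The ylide is `C=C/[CH:9]=[N+:8](/C)[CH2-:3]`. C9 carries a vinyl group and a hydrogen and is double-bonded to N8, N8 carries a methyl group and the formal positive charge, and C3 is a bare methylene end with the formal negative charge. The alkene is `N#CC[CH:1]=[CH2:2]`. C1 carries a cyanomethyl group, and C2 is a bare methylene end.

Two new bonds form, and they close a ring of five atoms: N8, C3, C9 and the two alkene carbons. The ends can pair in two ways. On the apart paths, C9 bonds to C2 and C3 bonds to C1, as in `C=C/[CH:9]=[N+:8](/C)[CH2-:3].N#CC[CH:1]=[CH2:2]>>C=C[C@@H:9]1[N:8](C)[CH2:3][C@@H:1](CC#N)[CH2:2]1`. The two substituted carbons are then separated by C2 in the ring. On the bonded paths, C9 bonds to C1 and C3 bonds to C2, as in `C=C/[CH:9]=[N+:8](/C)[CH2-:3].N#CC[CH:1]=[CH2:2]>>C=C[C@H:9]1[N:8](C)[CH2:3][CH2:2][C@@H:1]1CC#N`, and the two substituted carbons become neighbours. Each pairing comes in an endo and an exo form, named for the cyanomethyl group. That makes four paths: the endo substituted carbons apart path leads to `C=C[C@H]1C[C@H](CC#N)CN1C`, the endo substituted carbons bonded path to `C=C[C@@H]1[C@@H](CC#N)CCN1C`, the exo substituted carbons bonded path to `C=C[C@H]1[C@@H](CC#N)CCN1C`, and the exo substituted carbons apart path to `C=C[C@H]1C[C@@H](CC#N)CN1C`.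

What would one expect from the structures alone? The forecaster reasoned that a cyano group one saturated carbon from the double bond would offer no strong electronic steering. It thought that the placing of the two substituents should decide the matter. The forecaster expected that both apart paths would lie below both bonded paths, because only the bonded paths would put the vinyl and cyanomethyl groups on adjacent forming centres. It reasoned that the exo form should be slightly lower in each pair, because nothing would reward the endo form. The forecaster judged that the endo bonded path would be the highest of all.

For the energies, unless something else is named, barriers are counted from the separated molecules and given in electronic energy, in the gas phase, at ωB97M-V/def2-TZVP//B3LYP-D3(BJ)/def2-SVP. On the four barriers, the blind forecast that the barriers would rise in the order the exo substituted carbons apart path, the endo substituted carbons apart path, the exo substituted carbons bonded path and the endo substituted carbons bonded path does not hold: in rising order of the barrier in electronic energy above the separated molecules at ωB97M-V/def2-TZVP//B3LYP-D3(BJ)/def2-SVP in the gas phase: the exo substituted carbons bonded path, -2.0 kcal/mol; the exo substituted carbons apart path, -0.7 kcal/mol, and the endo substituted carbons bonded path, -0.5 kcal/mol, and the endo substituted carbons apart path, -0.4 kcal/mol, about the same.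

Now put two of these paths side by side. Among the exo paths, the exo substituted carbons bonded path is favoured over the exo substituted carbons apart path, of the paths computed. In numbers, the barrier in electronic energy above the separated molecules at ωB97M-V/def2-TZVP//B3LYP-D3(BJ)/def2-SVP in the gas phase of the exo substituted carbons bonded path lies 1.3 kcal/mol below that of the exo substituted carbons apart path. Against the endo bonded partner, the barrier in electronic energy above the separated molecules at ωB97M-V/def2-TZVP//B3LYP-D3(BJ)/def2-SVP in the gas phase of the exo substituted carbons bonded path lies 1.5 kcal/mol below that of the endo substituted carbons bonded path. Against the endo apart path, the barrier in electronic energy above the separated molecules at ωB97M-V/def2-TZVP//B3LYP-D3(BJ)/def2-SVP in the gas phase of the endo substituted carbons apart path lies 1.6 kcal/mol above that of the exo substituted carbons bonded path. The whole series has a range of 1.6 kcal/mol between the lowest and the highest value of the barrier in electronic energy above the separated molecules at ωB97M-V/def2-TZVP//B3LYP-D3(BJ)/def2-SVP in the gas phase in the series. The two exo paths end in their products with a reaction energy on the exo substituted carbons bonded path of -69.6 kcal/mol in electronic energy between the separate, relaxed molecules of the two sides at ωB97M-V/def2-TZVP//B3LYP-D3(BJ)/def2-SVP in the gas phase. Beside it stands a reaction energy on the exo substituted carbons apart path of -70.7 kcal/mol in electronic energy between the separate, relaxed molecules of the two sides at ωB97M-V/def2-TZVP//B3LYP-D3(BJ)/def2-SVP in the gas phase.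

Now the transition states themselves. By bond order is meant the Wiberg bond order in the IAO basis, by charge the IAO charge, at B3LYP-D3(BJ)/def2-SVP. On where they sit along the path, the transition state is early in all four paths. Each path has its two forming bonds to look at. On the endo apart path, C3-C1 at the transition state of the endo substituted carbons apart path, 2.33 Å, is shorter than C9-C2, 2.46 Å. The exo apart path gives a companion pair: C3-C1 at the transition state of the exo substituted carbons apart path, 2.36 Å, is shorter than C9-C2, 2.48 Å. In terms of progress, at the transition state of the exo substituted carbons apart path, C3-C1 and C9-C2 are about equally far along. Turning to the bonded pairing, C3-C2 at the transition state of the endo substituted carbons bonded path, 2.27 Å, is shorter than C9-C1, 2.55 Å. The exo form of that pairing has its own pair of distances: C9-C1 at the transition state of the exo substituted carbons bonded path, 2.72 Å, is longer than C3-C2, 2.24 Å.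

Charges can be set beside each other too. On the apart paths, the bare alkene carbon appears as C2 with a charge of -0.32 e at the transition state of the endo substituted carbons apart path and C2 with a charge of -0.33 e at the transition state of the exo substituted carbons apart path. On the bonded paths, the same carbon appears as C2 with a charge of -0.30 e at the transition state of the endo substituted carbons bonded path and C2 with a charge of -0.30 e at the transition state of the exo substituted carbons bonded path.

The two exo paths also have a barrier of -5.7 kcal/mol in electronic energy above the separated molecules at B3LYP-D3(BJ)/def2-SVP in the gas phase on the exo substituted carbons bonded path and a barrier of -2.9 kcal/mol in electronic energy above the separated molecules at B3LYP-D3(BJ)/def2-SVP in the gas phase on the exo substituted carbons apart path.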